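Look at the two molecules as drawn. Take `N[CH:1]=O`: C1 carries the amino group, the carbonyl oxygen and the hydrogen H1. Now take `[H]/[N:8]=[CH:5]/[CH:6]=[C:7]=C`: N8 carries one hydrogen and is double-bonded to C5, C5 is joined to C6, and C6 is double-bonded to C7, which also holds a methylene end through a double bond.

What has to happen to reach `C=[C:7](/[CH:6]=[CH:5]\[NH2:8])[C:1](N)=O`? You can read it off. C1-C7 forms, N8-H1 forms and C1-H1 breaks. N8-C5 drops to a single bond, C6-C5 rises to a double bond and C7-C6 drops to a single bond. And the transition state? At the saddle point the reacting atoms form a ring of six atoms: C1, H1, N8, C5, C6 and C7.

Where was that saddle point found? It and the minima on both sides were optimised at B3LYP-D3(BJ)/def2-SVP, in the gas phase; every other level here is a single point on those geometries. So you have two questions. How high is the barrier at each level? And how large is the shift against the geometry's own level?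

A word on the energies: unless something else is named, an energy here is an electronic energy at B3LYP-D3(BJ)/def2-SVP in the gas phase, and a barrier is counted from the separated molecules. For the geometry's own level, the calculation gives a barrier in electronic energy above the separated molecules at B3LYP-D3(BJ)/def2-SVP in the gas phase that comes to 27.4 kcal/mol. Now the single points. The first of them yields a barrier in electronic energy above the separated molecules at B3LYP/def2-SVP//B3LYP-D3(BJ)/def2-SVP in the gas phase that comes to 33.8 kcal/mol. The next brings a barrier in electronic energy above the separated molecules at M06-2X/def2-TZVP//B3LYP-D3(BJ)/def2-SVP in the gas phase that comes to 35.1 kcal/mol.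

What about the shifts? Take them in the same order. At B3LYP-D3(BJ)/def2-SVP, in electronic energy, the D3(BJ) dispersion term lowers the barrier, counted from the separated molecules, by 6.5 kcal/mol. Then, in electronic energy in the gas phase, the change from B3LYP-D3(BJ)/def2-SVP to M06-2X/def2-TZVP//B3LYP-D3(BJ)/def2-SVP raises the barrier, counted from the separated molecules, by 7.7 kcal/mol.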